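`C/[CH:7]=[CH:2]\C1OCCO1.C[C:1](=[O:3])[O:10][OH:9]>>C[C@@H:7]1[C@H:2](C2OCCO2)[O:9]1.C[C:1]([OH:3])=[O:10]`

`C[Si](C)(C)/[CH:2]=[CH:7]\C.C[C:1](=[O:3])[O:10][OH:9]>>C[Si](C)(C)[C@H:2]1[C@@H:7](C)[O:9]1.C[C:1]([OH:3])=[O:10]`

Each of the two reactions drawn here, read from left to right, is an epoxidation of an alkene by a peracid (the Prilezhaev reaction).

The single change between the two structures is the group on C2. In the 1,3-dioxolan-2-yl member that group is a five-membered ring holding two oxygens, bound through the carbon between them; in the trimethylsilyl member it is a silicon atom bearing three methyl groups. In both members the alkene is the C7-C2 double bond, and C7 carries a methyl group. The varied group stands directly on C2, an atom that forms a new bond in the reaction. The oxidant in both members is peracetic acid: C1 carries a methyl group, the carbonyl oxygen O3 and O10, and O10 is joined to O9, which holds H9. O9 bonds to both alkene carbons, as C7-O9 and C2-O9 form, and C7-C2 drops to a single bond. O9-O10 and O9-H9 break, and H9-O3 forms. O10-C1 rises to a double bond, and C1-O3 drops to a single bond. Each member gives an epoxide, a three-membered ring of two carbons and one oxygen, with the methyl group on one ring carbon and the varied group on the other. The second product of each member is acetic acid.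

A gap is called only where it is larger than 1.0 kcal/mol; either member's barrier starts from the separated molecules; the numbers compared are barriers at B3LYP-D3(BJ)/def2-SVP in the gas phase; both kinds of energy are asked on one set of geometries, optimised at B3LYP-D3(BJ)/def2-SVP, with the harmonic frequencies from there; a free energy here means 298.15 K and an ideal gas at 1 atm for every molecule; two freely moving molecules have become one body at the saddle point, which trades translation and rotation for vibration, and the free energy counts this trade where the electronic energy does not.

In electronic energy, the 1,3-dioxolan-2-yl member has a barrier of 6.9 kcal/mol and the trimethylsilyl member one of 8.6 kcal/mol: the 1,3-dioxolan-2-yl member has the lower one, by 1.7 kcal/mol.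

For the 1,3-dioxolan-2-yl member the barrier in free energy is 20.0 kcal/mol, for the trimethylsilyl member it is 20.6 kcal/mol: 0.6 kcal/mol apart, and so too close to call.

With the change of the kind of energy the 1,3-dioxolan-2-yl member's barrier moves by +13.1 kcal/mol and the trimethylsilyl member's by +12.0 kcal/mol; the gap, the trimethylsilyl member's barrier less the 1,3-dioxolan-2-yl member's, goes from +1.7 kcal/mol to +0.6 kcal/mol: a move of 1.1 kcal/mol.

Over 551 counted pairs, made of 404 reactions of this class, 10.9 kcal/mol is the median size of a barrier's move and 0.3 kcal/mol that of a gap's; eight of ten gaps move by 0.8 kcal/mol or less; the order that is called in electronic energy, in 390 pairs, stands in free energy in 361, is turned round in none and is too close to call in 29; this pair is one of those counted.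

Should a further pair of this class come up, what the gap is in electronic energy serves as the estimate in free energy, and 0.8 kcal/mol is what eight of ten keep within; a barrier by itself moves by 10.9 kcal/mol in the median, at least twice as far as a gap (0.3 kcal/mol); what is counted is how the change of the kind of energy carries through a pair, not the error of the harmonic treatment.

Here the gap moves by 1.1 kcal/mol and so lies beyond the 0.8 kcal/mol that eight of ten keep; the pair's order, called in electronic energy, comes too close to call in free energy.

How often such an estimate holds was counted on some computed cases of the class; for further cases it may hold less often.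

B3LYP-D3(BJ)/def2-SVP puts the electronic barriers too low. On the same geometries ωB97M-V/def2-TZVP gives electronic barriers of 21.1 kcal/mol for the 1,3-dioxolan-2-yl member and 21.8 kcal/mol for the trimethylsilyl member, though it may overshoot there. By those values the two barriers are too close to rank.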